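Let us start from what is drawn on the board. One partner is `C[NH:9][C:5]#N`: N9 carries a methyl group and one hydrogen, and it is bonded to C5, the carbon of a cyano group. The other is `[O:1]=[N:4][NH2:8]`: N4 sits between the oxygen O1, drawn with a double bond, and the amino nitrogen N8. The product is `C[NH:9][N+:4]([O-:1])([C:5]#N)[NH2:8]`. There N4 has four neighbours and a formal positive charge, and O1 is drawn as an oxide with a formal negative charge. Reading across the arrow, C5-N4 forms, N9-N4 forms, and N9-C5 breaks. N4 is thus inserted between N9 and the cyano carbon, and N4, C5 and N9 make up a three-membered ring at the transition state, with O1 and N8 outside it.

What would one expect from these structures alone? The forecaster reasoned that N4 should accept a lone pair and pass electrons on to O1. It thought that N9 would be a usable nucleophile, though one that it expected to be damped by the neighbouring cyano group. The forecaster concluded that N9-N4 would change before C5-N4. The cyano carbon was expected to slide across to N4 only afterwards, so the forecaster pictured a path in two stages through a single transition state. It reasoned that the saddle point should fall in the migration phase and would therefore be late. For the cost, the forecaster thought of the three-membered arrangement, of conjugation that would be given up, of charges that would separate with nothing around to help, and of a nitrogen-nitrogen bond that it judged weak.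

Now we walk along the computed path, and two conventions come first. For the energies, unless something else is named, an energy here is an electronic energy at B3LYP-D3(BJ)/def2-SVP in the gas phase, and a barrier is counted from the complex of the two partners. For the bonding, bond orders are Wiberg bond orders in the IAO basis and charges are IAO charges.

We stop in the middle of the stretch and look at the three sides of the triangle around N4, C5 and N9: 51% into the stretch of the path in which the bonds change, the electronic energy at B3LYP-D3(BJ)/def2-SVP in the gas phase stands at 83.5 kcal/mol above the complex of the two partners; C5-N4 is 1.46 Å long (bond order 0.80), N9-N4 is 2.10 Å long (0.29), N9-C5 is 1.72 Å long (0.58).

Where is the top of the climb? On this path we find a barrier of 87.8 kcal/mol in electronic energy above the complex of the two partners at B3LYP-D3(BJ)/def2-SVP in the gas phase. The single-point refinement on the same geometry yields a barrier of 95.1 kcal/mol in electronic energy above the complex of the two partners at ωB97M-V/def2-TZVP//B3LYP-D3(BJ)/def2-SVP in the gas phase. On the height, then, the blind forecast of 40.0 kcal/mol for the barrier in electronic energy above the complex of the two partners at B3LYP-D3(BJ)/def2-SVP in the gas phase lies 47.8 kcal/mol under the calculated value.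

And its place along the stretch? The transition state comes at 62% of the stretch of the path in which the bonds change. The blind forecast that the transition state would be late holds: judged by how far the bond changes have come, the transition state is late.

Do the two new bonds to N4 change side by side? As to the sequence, the forecast that N9-N4 would change before C5-N4 along the path does not hold: along the path C5-N4 changes before N9-N4. The old bond can be placed against the nitrogen-nitrogen bond as well: along the path N9-C5 changes before N9-N4. Concerning the form of the path, the blind forecast that the path would run in two stages does not hold: the path runs in one stage.

What remains to be looked at past the saddle point is the third side of the triangle, the nitrogen-nitrogen contact, beside what is left between N9 and the cyano carbon: 76% into the stretch of the path in which the bonds change, the electronic energy at B3LYP-D3(BJ)/def2-SVP in the gas phase stands at 83.4 kcal/mol above the complex of the two partners; C5-N4 is 1.40 Å long (bond order 0.97), N9-N4 is 1.94 Å long (0.49), N9-C5 is 2.12 Å long (0.11).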